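What could the forecaster see, and what not? It had the drawn structures, the bonds that change, the level and the medium, and it saw no number of the calculation. The drawing is this: `C[Se@:3](=[O:8])[CH2:5][CH2:7]c1c(F)c(F)c(F)c(F)c1F>>C[Se:3][OH:8].Fc1c(F)c(F)c([CH:7]=[CH2:5])c(F)c1F`. The step drawn here, read from left to right, is a selenoxide syn elimination.

What does the drawing settle? On the left, Se3 carries a methyl group, a double bond to O8 and the methylene carbon C5. C5 is joined to C7, and C7 bears H7 and a pentafluorophenyl ring. On the right, the former H7 sits on O8 and Se3 keeps its methyl group, while C5 and C7 form the vinyl group on the ring. So H7-O8 forms, and H7-C7 and C5-Se3 break. Se3-O8 drops to a single bond and C7-C5 rises to a double bond. The atoms Se3, O8, H7, C7 and C5 form a ring of five atoms at the transition state. The drawing leaves the rest open: the height of the barrier, the lengths at the saddle point and the look of that point.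

The forecaster reasoned that the five fluorines would make H7 acidic and that O8 could pull it off readily. It argued that the ring on C7 should stabilise negative charge on that carbon. The forecaster thought that the transfer of H7 should be advanced at the saddle point and that C5-Se3 should only have begun to lengthen. The forecaster judged that the selenoxide oxygen would be a good internal base and that the carbon-selenium bond would be weak from the outset. It expected these factors, with conjugation of the ring into the forming double bond, to help the barrier. The forecaster guessed a figure for that barrier and figures for H7-C7 and C5-Se3 at the saddle point. It concluded that the bonding changes would be partly done with the heavy-atom bond still largely intact, and it judged that the transition state would be central.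

Now the calculation. What has to be known about the hydrogen is where it stands between C7 and O8. The optimised reactant has H7-C7 at 1.11 Å at the reactant end of the path, and the saddle point has H7-C7 at 1.37 Å at the transition state. The forecast of 1.35 Å for H7-C7 is 0.02 Å shorter than the calculated value and counts as a hit.

What of the carbon-selenium bond, which opens in the same step? Here the calculation has C5-Se3 at 2.04 Å at the reactant end of the path and C5-Se3 at 2.33 Å at the transition state. The forecast of 2.25 Å for C5-Se3 is 0.08 Å shorter than the calculated value and counts as a hit.

And the oxygen that receives H7? The saddle point holds H7-O8 at 1.25 Å, and the path closes with H7-O8 at 0.97 Å at the product end of the path. How do the departing hydrogen and the departing selenium lie across C7-C5? The optimised structure has an angle H7-C7-C5-Se3 of -4° at the transition state.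

Energy is the next question. For the energetics, energies are given in electronic energy at ωB97M-V/def2-TZVP//B3LYP-D3(BJ)/def2-SVP in the gas phase and a barrier is counted from the minimum at the reactant end of the path, unless something else is named. What does the whole step come to? The calculation arrives at a reaction energy that comes to -5.4 kcal/mol in electronic energy between the minima at the two ends of the path at ωB97M-V/def2-TZVP//B3LYP-D3(BJ)/def2-SVP in the gas phase. How high is the climb to the saddle point? Level after level on the same structures (the saddle point and the minima on both sides, from B3LYP-D3(BJ)/def2-SVP), the barrier in electronic energy above the minimum at the reactant end of the path in the gas phase reads 13.1 kcal/mol at B3LYP-D3(BJ)/def2-SVP, 15.9 kcal/mol at B3LYP-D3(BJ)/def2-TZVP, 17.7 kcal/mol at M06-2X/def2-TZVP, 17.1 kcal/mol at ωB97X-D/def2-SVP and 19.4 kcal/mol at ωB97M-V/def2-TZVP. The blind forecast of 16.0 kcal/mol for the barrier in electronic energy above the minimum at the reactant end of the path at ωB97M-V/def2-TZVP//B3LYP-D3(BJ)/def2-SVP in the gas phase lies 3.4 kcal/mol under the calculated value.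

That leaves the look of the saddle point, and a sceptic wants to know what has happened to each bond. On the terms used from here on, bond orders are Wiberg bond orders in the IAO basis and charges are IAO charges, at B3LYP-D3(BJ)/def2-SVP. The three bonds drawn as forming or breaking stand with H7-O8 with a bond order of 0.44 at the transition state, H7-C7 with a bond order of 0.44 and C5-Se3 with a bond order of 0.57. The bond order of H7-C7 at the transition state, 0.44, is smaller than that of C5-Se3, 0.57. The two remaining bonds of the ring carry C7-C5 with a bond order of 1.26 at the transition state and Se3-O8 with a bond order of 1.08.

Has charge moved within the selenium-oxygen pair? The calculation has a charge of 1.08 e on Se3 at the reactant end of the path and a charge of 0.81 e on Se3 at the transition state. The oxygen carries a charge of -0.86 e on O8 at the reactant end of the path and a charge of -0.71 e on O8 at the transition state.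

Bond orders alone leave one thing open, which is the share of each change already made. H7-O8 stands at 48% of its change in bond order. H7-C7 stands at 50% of its change in bond order. C5-Se3 stands at 31% of its change in bond order. H7-C7 is further along than C5-Se3 at the transition state. Of the two bonds at the hydrogen, at the transition state, H7-C7 and H7-O8 are about equally far along. On average the three forming and breaking bonds stand at 43% of their change in bond order at the transition state. The calculation assigns a synchronicity of 0.86 at the transition state. The path runs in one stage. The blind forecast that the transition state would be central holds: this is a central transition state.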